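`CCOc1cn[c:9]([N:8]=[N+:7]=[N-:3])[n:6]c1>>CCOc1cn[c:9]2[n:8][n:7][n:3][n:6]2c1`

`c1ccc(-c2cn[c:9]([N:8]=[N+:7]=[N-:3])[n:6]c2)cc1>>c1ccc(-c2cn[c:9]3[n:8][n:7][n:3][n:6]3c2)cc1`

The pair shown is made of two reactions of a single class: each time, from left to right as drawn, an azide-tetrazole ring closure.

One swap separates the two: on the same ring carbon of the pyrimidine, the ethoxy member carries an ethoxy group bound through its oxygen, and the phenyl member carries a phenyl ring bound through carbon. One description does for both members from here. Left-hand side: a pyrimidine with an azide group on C9, the ring carbon between N6 and the other ring nitrogen. The azide is an open chain, with N8 bound to C9, then N7, then the end atom N3, drawn with a plus charge on N7 and a minus charge on N3. Right-hand side: a bicycle with neither charge and no open nitrogen chain. The one new bond is N6-N3, and it closes a five-membered tetrazole ring made of C9, N8, N7, N3 and N6. That ring shares C9 and N6 with the six-membered ring. No link between two atoms is gone in the drawing. The changed group sits on the ring carbon across the six-membered ring from C9, on both sides of each reaction. One ring carbon stands between that carbon and N6, so the group is neither on an atom whose bonds change nor next to one.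

One definition serves both members: right-hand side less left-hand side, taken between the reactant and the product, each at its lowest located minimum; gas phase and electronic energy are common to the four reaction energies; which member has the lower, that is the more negative, reaction energy is said only for differences above 1.0 kcal/mol; the same structures, those optimised at B3LYP-D3(BJ)/def2-SVP, are used at both levels.

At B3LYP-D3(BJ)/def2-SVP the ethoxy member shows a reaction energy of 4.4 kcal/mol, the phenyl member one of 6.1 kcal/mol; the difference comes to 1.7 kcal/mol, and the lower value belongs to the ethoxy member.

Taken at B3LYP-D3(BJ)/def2-TZVP, the reaction energy is 4.3 kcal/mol in the ethoxy member's case and 6.0 kcal/mol in the phenyl member's; the difference comes to 1.7 kcal/mol, and the lower value belongs to the ethoxy member.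

Subtracting the ethoxy member's reaction energy from the phenyl member's gives the energy of a formal exchange: the phenyl member's reaction forwards, the ethoxy member's backwards.

From B3LYP-D3(BJ)/def2-SVP to B3LYP-D3(BJ)/def2-TZVP, -0.1 kcal/mol is the shift of the ethoxy member's reaction energy and -0.1 kcal/mol that of the phenyl member's: the difference stays at +1.7 kcal/mol, the same to the tenth.

For this class the count runs over 447 pairs, which draw on 391 reactions: the median shift of a reaction energy is 0.1 kcal/mol in size, the median change of a difference 0.1 kcal/mol; eight in ten differences change by 0.3 kcal/mol or less; ranking is possible at B3LYP-D3(BJ)/def2-SVP for 162 pairs: at B3LYP-D3(BJ)/def2-TZVP the ranking comes out the same in 153, opposite in none, too close to call in 9; this pair is one of the pairs counted for the class.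

If a pair is a new one of this class, carry the difference at B3LYP-D3(BJ)/def2-SVP over unchanged; eight times out of ten the difference at B3LYP-D3(BJ)/def2-TZVP lies within 0.3 kcal/mol of that; of the 162 ranked pairs the ranking survives in 153; here the difference is no steadier than a single reaction energy, whose median shift is 0.1 kcal/mol against 0.1 kcal/mol; whether either level is right in itself, these counts do not say.

In this pair the difference is the same to the tenth at both settings, within the rule's 0.3 kcal/mol; at B3LYP-D3(BJ)/def2-SVP as at B3LYP-D3(BJ)/def2-TZVP, the lower reaction energy belongs to the ethoxy member.

How often such an estimate holds was counted on some computed cases of the class; for further cases it may hold less often.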